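In `CCC[C@H:2]([CH:3]=[CH2:5])[S:7][C:6]#[N:9]>>CCC/[CH:2]=[CH:3]/[CH2:5][N:9]=[C:6]=[S:7]`, N9-C5 forms. S7-C2 breaks in the same step. The starting molecule is an allyl thiocyanate. C2 is a stereogenic carbon that carries one hydrogen, a propyl chain, the vinyl group made up of C3 and C5, and the sulfur S7. S7 in turn bears the cyano group, whose carbon is C6 and whose nitrogen is N9. In the vinyl group, C3 carries one hydrogen and C5 is a terminal methylene. At the transition state the reacting atoms form a ring of six atoms: S7, C6, N9, C5, C3 and C2. Within that ring, C3-C5 drops to a single bond and C2-C3 rises to a double bond, drawn in the (E) form. N9-C6 drops to a double bond and C6-S7 rises to a double bond. The product is an allyl isothiocyanate, with N9 now on the methylene carbon C5 and S7 bound to C6 alone.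

35 reactions that we have computed ourselves make up a card (the numbers of one class's reactions, counted together) of this reaction's class: each is, as drawn, a [3,3]-sigmatropic rearrangement of an allylic cyanate or thiocyanate to an isocyanate or isothiocyanate; without exception they start from an allyl thiocyanate; for each the path counted is the one that forms the new stereogenic double bond in the (E) form. Electronic energies throughout, at ωB97M-V/def2-TZVP//B3LYP-D3(BJ)/def2-SVP in the gas phase; barriers are measured from the minimum at the reactant end of the path. The card's median barrier is 22.8 kcal/mol, and eight of ten of its barriers lie between 22.5 kcal/mol and 25.4 kcal/mol. On its own members, one left out at a time, the card's estimate errs by 1.0 kcal/mol on the mean and stays within two kcal/mol for 74% of them. Estimated from the other members alone, this reaction's barrier is 22.8 kcal/mol. The calculation on this reaction itself puts the barrier at 25.3 kcal/mol. Among the card's barriers this one lies at the upper edge of the span that holds eight of ten, within 0.1 kcal/mol of that end. Estimate and calculation lie 2.5 kcal/mol apart, the estimate too low; on the mean the card errs by 1.0 kcal/mol, so this miss is the larger. At the saddle point, N9-C5: between 2.16 Å and 2.25 Å in eight of ten of the card's reactions, 2.24 Å by the card's estimate, 2.17 Å in the calculation; S7-C2: between 2.60 Å and 2.69 Å in eight of ten of the card's reactions, 2.65 Å by the card's estimate, 2.63 Å in the calculation.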